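Which bonds change in the reaction below, and how high is its barrier? The reaction is `c1ccc([C:1]#[CH:4])nc1.C[S:7][OH:6]>>C[S@@:7](/[CH:4]=[CH:1]/c1ccccn1)=[O:6]`, with a pyridine ring on C1, joined through the ring carbon next to the nitrogen, a hydrogen on C4, a methyl group on S7, and H6 on O6. The step drawn here, read from left to right, is a syn addition of a sulfenic acid to an alkyne over five centres, giving the vinyl sulfoxide. The alkyne `[CH:4]#[C:1]c1ccccn1` is terminal: C1 and C4 share a triple bond, and C4 is the end carbon of the chain. The sulfenic acid `C[S:7][OH:6]` is methanesulfenic acid, in which divalent S7 is singly bonded to O6. At the oxygen end of this molecule, O6-H6 breaks. C1-H6 forms at the ring-bearing alkyne carbon, and C4-S7 forms at the terminal one. C1-C4 drops to a double bond. In the product `C[S@:7](=[O:6])/[CH:4]=[CH:1]/c1ccccn1`, C1 bears the former H6 and C4 bears S7, while O6 stands on S7 as the sulfoxide oxygen, drawn doubly bonded. S7 is a stereocentre, and S7 and the pyridine ring are drawn trans across C1-C4. Both barriers count from the separated molecules, at B3LYP-D3(BJ)/def2-SVP in the gas phase, with geometries and harmonic frequencies of that level; in this class two molecules meet at the saddle point. The energy that vibrations keep at absolute zero, the zero-point energy, differs between starting point and saddle point: that difference is added to the electronic barrier. A barrier of 6.8 kcal/mol with zero-point energy stands beside this step's electronic barrier of 8.0 kcal/mol: the correction is -1.2 kcal/mol. 338 steps counted for the class: a median correction of -1.3 kcal/mol, four in five between -1.6 kcal/mol and -0.7 kcal/mol; this step's correction lies inside that range. Take 1.3 kcal/mol off a further step's electronic barrier to estimate its barrier with zero-point energy; of the class's counted steps at least four in five lay within the margin, 0.6 kcal/mol. For this step the median correction gives 6.7 kcal/mol, the computed barrier 6.8 kcal/mol: a gap of 0.1 kcal/mol, inside the margin.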